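Bonds to make in `CC(C)(C)[N+:1](=[CH2:8])[O-:9].CO[C:7]#[CH:3]>>CO[C:7]1=[CH:3][CH2:8][N:1](C(C)(C)C)[O:9]1`: C8-C3 and O9-C7. Two bonds form, and the other drawn changes are changes of order: C8-N1 drops to a single bond, and C3-C7 drops to a double bond. As drawn, from left to right, this step is a 1,3-dipolar cycloaddition of a nitrone to an alkyne.

The left partner is the nitrone. N1 carries the formal plus charge and has three neighbours: the carbon of the tert-butyl group, the methylene carbon C8 through a double bond, and O9 through a single bond. O9 carries the formal minus charge and is bonded to N1 alone. C8 bears two hydrogens and has N1 as its one heavy neighbour. The chain C8, N1, O9 therefore has two open ends, C8 and O9, and these are the atoms that take up the new bonds.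

The right partner is methoxyacetylene, a terminal alkyne. C7 carries the methoxy group through its oxygen, and C3 carries one hydrogen. The two carbons of the triple bond are different, which gives the drawn reaction a definite orientation: the methylene carbon C8 pairs with C3, the carbon bearing hydrogen, and O9 pairs with C7, the carbon bearing the methoxy group. N1-O9 is drawn as a single bond on both sides of the arrow.

The product is a neutral five-membered ring made of O9, C7, C3, C8 and N1, closed by the new bonds C8-C3 and O9-C7. In it, C7 bears the methoxy group and ring oxygen O9 and is double-bonded to C3, which still has its hydrogen. C8 is a ring methylene, and N1 has the tert-butyl group and no formal charge.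

In this class two molecules meet at the saddle point; level, geometries and harmonic frequencies: B3LYP-D3(BJ)/def2-SVP; ideal gases, 298.15 K, 1 atm each; barriers count from the separated molecules. Added here are the changes in zero-point energy and thermal enthalpy and the entropy term, which is minus the temperature times the change in entropy. This reaction's barrier: 5.7 kcal/mol in electronic energy, 19.0 kcal/mol in free energy; the correction is +13.3 kcal/mol. By itself the entropy term is +12.7 kcal/mol: two molecules that moved freely are one unit at the saddle point, and that motion is now vibration. In the 201 reactions counted for this class the median correction is +13.1 kcal/mol, four in five from +12.0 kcal/mol to +14.2 kcal/mol; here it lies inside that range. What to try on a further reaction of the class: add 13.1 kcal/mol, allow a margin of 1.1 kcal/mol; at least four cases in five stayed inside that. Here: 18.8 kcal/mol by the sum, 19.0 kcal/mol by the calculation: 0.2 kcal/mol apart, inside the margin.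

How often such an estimate holds was counted on some computed cases of the class; for further cases it may hold less often.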